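Which groups sit on or beside the reacting atoms? In the reaction as drawn, `COC(=O)C[N+:2](=[CH2:5])[O-:4].FC(F)C[C:6]#[CH:7]>>COC(=O)C[N:2]1[CH2:5][CH:7]=[C:6](CC(F)F)[O:4]1`, the nitrone has N2 bonded to the methylene carbon C5 and to the oxygen O4. The terminal alkyne has a difluoroethyl chain on its inner carbon C6 and a hydrogen on its end carbon C7. Two bonds form, C5-C7 and O4-C6, and the product holds a ring of five atoms.

Where does the one change sit? N2 carries the (methoxycarbonyl)methyl group in `[CH2:5]=[N+:2]([O-:4])CC(=O)OC` and an ethyl group in `[CH2:5]=[N+:2]([O-:4])CC`. N2 forms no new bond itself. It stands next to C5 and O4, the two nitrone atoms that gain one. The ester carbonyl is one carbon removed from N2.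

What should this change do to the barrier? The forecaster reasoned that the ethyl group would release electrons mildly and raise the occupied orbital of the nitrone. That should help the cycloaddition with the alkyne. The forecaster argued that the ester-bearing methylene would draw electron density from N2 and make the nitrone a poorer donor. It expected the ethyl member to have the lower barrier, by a gap of the kind a remote inductive effect through one saturated carbon would give.

Unless something else is named, barriers are counted from the separated molecules and given in electronic energy, in the gas phase, at ωB97M-V/def2-TZVP//B3LYP-D3(BJ)/def2-SVP. The blind forecast that the ethyl member would have the lower barrier does not hold: the barrier in electronic energy above the separated molecules at ωB97M-V/def2-TZVP//B3LYP-D3(BJ)/def2-SVP in the gas phase for the (methoxycarbonyl)methyl member, 8.0 kcal/mol, is lower than that for the ethyl member, 11.1 kcal/mol. On the size of the gap, the blind forecast of 1.5 kcal/mol for the gap by which the ethyl member would lie below the other, both barriers taken in electronic energy above the separated molecules at ωB97M-V/def2-TZVP//B3LYP-D3(BJ)/def2-SVP in the gas phase, came out 4.6 kcal/mol too large.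

How far apart do the two barriers stand, read from one member to the other? The barrier in electronic energy above the separated molecules at ωB97M-V/def2-TZVP//B3LYP-D3(BJ)/def2-SVP in the gas phase of the (methoxycarbonyl)methyl member lies 3.1 kcal/mol below that of the ethyl member.

What do the two transition states look like? Bond orders are Wiberg bond orders in the IAO basis and charges are IAO charges, at B3LYP-D3(BJ)/def2-SVP. The transition state is early in both members. Bond by bond, the two members are about the same in the share of its change in bond order that C5-C7 has made, the share of its change in bond order that O4-C6 has made, the charge on C5, the charge on C7 and the charge on C6, all at the transition state.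

What of the oxygen beside the changed position? O4 is bonded to N2 in both members. At this atom, the charge on O4 at the transition state of the (methoxycarbonyl)methyl member, -0.44 e, is more positive than that at the transition state of the ethyl member, -0.47 e.

Where does the step end? Both members end in the ring of five atoms. The reaction energy in electronic energy between the separate, relaxed molecules of the two sides at ωB97M-V/def2-TZVP//B3LYP-D3(BJ)/def2-SVP in the gas phase for the ethyl member, -53.3 kcal/mol, is higher than that for the (methoxycarbonyl)methyl member, -55.7 kcal/mol.

Another pair of barriers remains. The barrier in electronic energy above the separated molecules at B3LYP-D3(BJ)/def2-SVP in the gas phase for the ethyl member, 6.2 kcal/mol, is higher than that for the (methoxycarbonyl)methyl member, 1.8 kcal/mol.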